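`CC(=O)N(C)[C:3](=[CH2:8])[CH2:5][N+:4](C)(C)[O-:2]`

On the reactant's nitrogen N4 sit two methyl groups and the oxygen O2; C3, joined to N4 through the methylene C5, carries an amide nitrogen with a methyl and an acetyl group on it. The reaction as drawn is `CC(=O)N(C)[C:3](=[CH2:8])[CH2:5][N+:4](C)(C)[O-:2]>>CC(=O)N(C)[C:3]([CH2:8][O:2][N:4](C)C)=[CH2:5]`.

The step drawn here, read from left to right, is a [2,3]-Meisenheimer rearrangement of an allylic amine oxide.

What is each molecule? The reactant is an amine oxide with a formal positive charge on N4 and a formal negative charge on O2, and its double bond joins C3 to the terminal methylene C8. The product carries no formal charge and is a hydroxylamine ether.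

Which bonds change, and between which atoms? C8-O2 forms, and C5-N4 breaks. C3-C5 rises to a double bond, and C8-C3 drops to a single bond.

What do the reacting carbons carry in the product? The oxygen on C8 bears the dimethylamino nitrogen N4, and the double bond from C3 ends in the methylene C5.

All barriers rest on electronic energies from B3LYP-D3(BJ)/def2-SVP; no structure was relaxed in a solvent model: each such model acts on the gas-phase geometries as they are; each barrier stands above the reactant at its lowest located minimum.

For this step a barrier of 13.4 kcal/mol in the gas phase stands beside one of 15.1 kcal/mol in a conductor-like polarizable continuum model of toluene; that makes a shift of +1.7 kcal/mol.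

Across the 91 steps counted in this class, a median shift of +2.4 kcal/mol is found, and a span of +1.1 kcal/mol to +3.1 kcal/mol for eight of ten; this step is one of the counted; it lies within that span.

Turning to a further step of this class, the barrier in the gas phase plus 2.4 kcal/mol serves as the estimate of the one in the conductor-like model of toluene; that estimate has a margin of 1.3 kcal/mol, the farthest that the span runs from its median; the margin is on the shift alone, not on how true the continuum model is; at 1.3 kcal/mol the margin is over half of the median's 2.4 kcal/mol: the rule says which way the barrier shifts rather than how far.

Taking this step as the case, 13.4 kcal/mol plus 2.4 kcal/mol is 15.8 kcal/mol, and the calculation in the conductor-like model of toluene has 15.1 kcal/mol, and that leaves 0.7 kcal/mol, inside the margin; without the 2.4 kcal/mol of the rule the gap is 1.7 kcal/mol. B3LYP-D3(BJ)/def2-SVP puts this step's gas-phase barrier too low: on the same geometries ωB97M-V/def2-TZVP gives 24.0 kcal/mol.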